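`CC(C)C[C:1]([C:6]1=[C:3]([CH3:7])CCC1)=[O:9]`

Start with the ketone. The carbonyl carbon C1 holds the oxygen O9, an isobutyl group and the ring carbon C6. C6 is part of a five-membered ring and is double-bonded to its ring neighbour C3, and C3 carries a methyl group, C7. Counting along the chain from the methyl carbon, the atoms run C7, C3, C6, C1, O9, and H7 is one of the hydrogens on C7.

The step as drawn is `CC(C)C[C:1]([C:6]1=[C:3]([CH3:7])CCC1)=[O:9]>>CC(C)C/[C:1](=[C:6]1\CCC[C:3]1=[CH2:7])[OH:9]`. As drawn, from left to right, this step is a [1,5] sigmatropic shift of hydrogen from a methyl group, cis to the carbonyl group, to the oxygen of an enone or enal, giving a dienol.

Reading the two sides against each other, H7-C7 breaks and H7-O9 forms. C3-C6 and C1-O9 each drop to a single bond, while C7-C3 and C6-C1 each rise to a double bond. For anyone planning around this step, the open questions are plain. How high is the barrier, and how far does that number differ from one level of theory to another? Where does the dienol lie against the ketone?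

The saddle point and the minima on both sides were optimised at B3LYP-D3(BJ)/def2-SVP in the gas phase, and the other levels are single points on those structures. What follows is electronic energy at B3LYP-D3(BJ)/def2-SVP in the gas phase, with each barrier counted from the reactant at its lowest located minimum, wherever nothing else is named.

On the structures from that optimisation, this step needs a 30.0 kcal/mol barrier above the reactant at its lowest located minimum, in electronic energy at B3LYP-D3(BJ)/def2-SVP in the gas phase. With the same basis set, next in line comes a 30.9 kcal/mol barrier above the reactant at its lowest located minimum, in electronic energy at B3LYP/def2-SVP//B3LYP-D3(BJ)/def2-SVP in the gas phase. A different functional and a different basis set give a 32.6 kcal/mol barrier above the reactant at its lowest located minimum, in electronic energy at ωB97M-V/def2-TZVP//B3LYP-D3(BJ)/def2-SVP in the gas phase.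

Now the other end of the path, the dienol against the ketone. The calculation arrives at a reaction energy that comes to 13.4 kcal/mol between the reactant and the product, each at its lowest located minimum, in electronic energy at B3LYP-D3(BJ)/def2-SVP in the gas phase. Next comes a reaction energy that comes to 14.8 kcal/mol between the reactant and the product, each at its lowest located minimum, in electronic energy at B3LYP/def2-SVP//B3LYP-D3(BJ)/def2-SVP in the gas phase. The third level in the line gives a reaction energy that comes to 12.9 kcal/mol between the reactant and the product, each at its lowest located minimum, in electronic energy at ωB97M-V/def2-TZVP//B3LYP-D3(BJ)/def2-SVP in the gas phase.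

Back to the barrier, and how far apart the levels lie for this one saddle point. Taking the same basis set first, with B3LYP-D3(BJ)/def2-SVP as the reference, B3LYP/def2-SVP//B3LYP-D3(BJ)/def2-SVP moves the barrier, counted from the reactant at its lowest located minimum, by no more than 0.9 kcal/mol, in electronic energy in the gas phase: the two values count as about the same. For the remaining level, with B3LYP-D3(BJ)/def2-SVP as the reference, ωB97M-V/def2-TZVP//B3LYP-D3(BJ)/def2-SVP gives a barrier, counted from the reactant at its lowest located minimum, that is 2.6 kcal/mol higher, in electronic energy in the gas phase.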